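Notes on this one. What the forecaster could see: the structures, the bonds that change, the level, the medium and the question. What it could not see: any number from the calculation.

The reaction as drawn: `COC(=O)[CH:3]=[N+:2]=[N-:5].C1COC([C:9]#[CH:6])O1>>COC(=O)[C@@H:3]1[N:2]=[N:5][CH:6]=[C:9]1C1OCCO1`.

The step drawn here, read from left to right, is a 1,3-dipolar cycloaddition of a diazo compound to an alkyne.

Partner A is `COC(=O)[CH:3]=[N+:2]=[N-:5]`, which bears N2, C3 and N5, and partner B is `[CH:6]#[C:9]C1OCCO1`, which bears C6 and C9.

Reading the drawing: C3 is the diazo carbon and carries the ester group and one hydrogen, N2 is the central nitrogen and N5 the terminal one. C6 is the terminal alkyne carbon with its hydrogen, and C9 is the internal alkyne carbon, which bears the dioxolane ring. Two bonds form, C3-C9 and N5-C6, so a ring of five atoms closes: C3, N2, N5, C6, C9. In the product, C3 is a ring carbon that holds the ester group and its hydrogen, C3-N2 has dropped to a single bond, N2 and N5 are joined by a double bond, and so are C6 and C9.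

From these structures the forecaster reasoned that C3 would stay the nucleophilic end of the dipole despite the ester, and that N5 would be the electrophilic end. It thought the dioxolane acetal would make C9 slightly electron-poor, and that C9 would be the natural partner for C3. The forecaster expected C3-C9 to be the shorter forming bond at the transition state, with N5-C6 the longer one. The forecaster argued that an alkyne offers no geometric relief and that the ester damps the reactivity of the dipole, and it expected a barrier raised by both. The forecaster expected a strongly exothermic step overall, and it concluded that the transition state should be early.

Now the calculation. For the path itself, the path has a single stage, and the saddle point has a single imaginary frequency of 467i cm-1.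

Energies next. The setting, unless another is named: electronic energy, ωB97M-V/def2-TZVP//B3LYP-D3(BJ)/def2-SVP, the gas phase, with a barrier measured from the complex of the two partners. The climb comes out as a barrier of 21.6 kcal/mol above the complex of the two partners, in electronic energy at ωB97M-V/def2-TZVP//B3LYP-D3(BJ)/def2-SVP in the gas phase. The blind forecast of 22.0 kcal/mol for the barrier in electronic energy above the complex of the two partners at ωB97M-V/def2-TZVP//B3LYP-D3(BJ)/def2-SVP in the gas phase turned out 0.4 kcal/mol too high, which counts as a hit. Then comes a -46.9 kcal/mol reaction energy between the minima at the two ends of the path, in electronic energy at ωB97M-V/def2-TZVP//B3LYP-D3(BJ)/def2-SVP in the gas phase.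

On the frontier orbitals of the two partners, the gap from the HOMO of partner A to the LUMO of partner B at B3LYP-D3(BJ)/def2-SVP, 7.4 eV, is larger than the gap from the HOMO of partner B to the LUMO of partner A at B3LYP-D3(BJ)/def2-SVP, 5.3 eV.

Back to the saddle point and its carbon-carbon contact: the optimised structure has C3-C9 measuring 2.23 Å at the transition state. The forecast of 2.25 Å for C3-C9 turned out 0.02 Å too long, which counts as a hit.

The nitrogen-carbon contact comes next, with N5-C6 measuring 2.24 Å. The forecast of 2.45 Å for N5-C6 turned out 0.21 Å too long.

The finished ring has C3-C9 measuring 1.49 Å at the product end of the path and N5-C6 measuring 1.43 Å.

As for the motion across the saddle point, C3-C9 makes up 58% of the stretching of the two forming bonds in the imaginary mode, and N5-C6 makes up 42% of the stretching of the two forming bonds in the imaginary mode.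

How far have the bonds come? By bond order is meant the Wiberg bond order in the IAO basis, by charge the IAO charge, at B3LYP-D3(BJ)/def2-SVP. The bond order of C3-C9 at the transition state, 0.31, and that of N5-C6, 0.29, are about the same. The remaining bonds of the two partners show a C3-N2 bond order of 1.26 at the transition state, a C9-C6 bond order of 2.53 and an N2-N5 bond order of 2.32. C3-C9 stands at 30% of its change in bond order, and N5-C6 stands at 26% of its change in bond order. The two forming bonds have made 28% of their change in bond order on average. The blind forecast that the transition state would be early holds: this is an early transition state.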